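In `FC(F)(F)c1cccc(C[S:9][O:2][CH2:8][C:6]#[CH:3])c1`, sulfur S9 carries a benzyl group and O2, and O2 carries a propargyl chain: the methylene carbon C8, then C6, then the alkyne end C3. The step leads to `FC(F)(F)c1cccc(C[S@@:9]([CH:3]=[C:6]=[CH2:8])=[O:2])c1`. C3-S9 forms as a new bond, C8-O2 breaks, and C3, C6, C8, O2 and S9 make up the ring of five atoms at the transition state. The second reactant, `[CH:3]#[C:6][CH2:8][O:2][S:9]Cc1ccc(F)cc1`, has the same chain on the same sulfur. The one change is in the benzyl ring, which bears a trifluoromethyl group at the meta position in the 3-(trifluoromethyl)phenyl member and a fluorine at the para position in the 4-fluorophenyl member. That ring is joined to S9 through a methylene carbon. Neither group stands on a reacting atom or next to one.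

The forecaster reasoned that the ring could reach sulfur only by inductive pull through the methylene carbon. It reasoned that sulfur would become more oxidized on the way to the sulfoxide and that a withdrawing ring would therefore raise the barrier slightly. The forecaster judged the meta trifluoromethyl group a strong pull and the para fluorine a clearly weaker one. It expected the effect to fade on its way through the methylene carbon. The forecaster concluded that the two barriers would be effectively the same, with the 4-fluorophenyl member slightly lower.

Energies are given in electronic energy at ωB97M-V/def2-TZVP//B3LYP-D3(BJ)/def2-SVP in the gas phase, unless something else is named, and a barrier is counted from the reactant at its lowest located minimum. The blind forecast that the two barriers would come out about the same does not hold: the barrier in electronic energy above the reactant at its lowest located minimum at ωB97M-V/def2-TZVP//B3LYP-D3(BJ)/def2-SVP in the gas phase for the 4-fluorophenyl member, 22.9 kcal/mol, is lower than that for the 3-(trifluoromethyl)phenyl member, 24.2 kcal/mol. In the calculation, the barrier in electronic energy above the reactant at its lowest located minimum at ωB97M-V/def2-TZVP//B3LYP-D3(BJ)/def2-SVP in the gas phase of the 4-fluorophenyl member lies 1.3 kcal/mol below that of the 3-(trifluoromethyl)phenyl member. For the size of that difference, the blind forecast of 0.4 kcal/mol for the gap between the two barriers in electronic energy above the reactant at its lowest located minimum at ωB97M-V/def2-TZVP//B3LYP-D3(BJ)/def2-SVP in the gas phase came out 0.9 kcal/mol too small.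

Now the transition state of each member. The benzyl group stands on S9. The bond to ask about next is C3-S9, the new bond to that sulfur. C3-S9 at the transition state of the 4-fluorophenyl member, 2.31 Å, is shorter than that bond at the transition state of the 3-(trifluoromethyl)phenyl member, 2.36 Å. Then comes C8-O2, the bond that breaks: the two members show a C8-O2 distance of 1.86 Å at the transition state of the 3-(trifluoromethyl)phenyl member and a C8-O2 distance of 1.83 Å at the transition state of the 4-fluorophenyl member.

On how far each bond has come, the bond orders are of Wiberg's kind, in the IAO basis, at B3LYP-D3(BJ)/def2-SVP. The two members are about the same in the share of its change in bond order that C3-S9 has made and the share of its change in bond order that C8-O2 has made, all at the transition state. Within each member, at the transition state of the 3-(trifluoromethyl)phenyl member, C8-O2 and C3-S9 are about equally far along, and C3-S9 and C8-O2 are about equally far along at the transition state of the 4-fluorophenyl member. The transition state is central in both members.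

At the end of the step, the reaction energy in electronic energy between the separate, relaxed molecules of the two sides at ωB97M-V/def2-TZVP//B3LYP-D3(BJ)/def2-SVP in the gas phase for the 3-(trifluoromethyl)phenyl member, -4.9 kcal/mol, and that for the 4-fluorophenyl member, -5.2 kcal/mol, are about the same. For comparison, the barrier in electronic energy above the reactant at its lowest located minimum at B3LYP-D3(BJ)/def2-SVP in the gas phase for the 3-(trifluoromethyl)phenyl member, 22.0 kcal/mol, and that for the 4-fluorophenyl member, 21.2 kcal/mol, are about the same.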